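Bonds first, and here is the step: `[Au+:1]<-1(<-[P:5](C(C)(C)C)(C(C)(C)C)c2ccccc2-c2ccccc2)<-[C:6](#[CH:4]1)CN[C:2](=[O:3])c1ccc(s1)-c1cc(ccc1Cl)Cl>>[Au:1](<-[P:5](C(C)(C)C)(c1ccccc1-c1ccccc1)C(C)(C)C)/[CH:4]=[C:6]1/[O:3][C:2](c2sc(-c3c(ccc(c3)Cl)Cl)cc2)=[NH+]C1`. As drawn, C6-O3 forms while Au1-C6 breaks. The step is the attack of an amide oxygen on an alkyne bound to gold. Now the metal. The ligands of Au1 at the start include a biphenylyl di-tert-butylphosphine. I see Au1 holding C4 and C6 side-on. C4 ends the alkyne, and C6 carries the methylene carbon that leads to the amide nitrogen. I follow the amide on to C2, which bears a thiophene, and the thiophene bears a dichlorophenyl group. The new ring holds O3, C2, the nitrogen, the methylene carbon and C6. The source of structures and energies is OrbMol v2, a neural network potential. I note the frame. This is one step of the cycle, from a complex taken as formed. The complex is a cation with one charge, computed without a counterion.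

The forecaster was given the drawing, the kind of step, the method and a note on the starting form, and no number. The forecaster pictured the gold cation polarising the triple bond, even with a strongly donating phosphine tempering it a little. C6 was taken as the electrophilic site, with gold slipping toward C4. O3 was judged a good neutral nucleophile, helped by the electron-rich thiophene, and the tether was seen to allow the ring to form once the amide found the right conformation. The charge was expected to spread from the gold fragment over the oxygen, nitrogen and thienyl system, which argued for a modest barrier. The forecaster judged the trade of a pi bond for a carbon-oxygen sigma bond and a strong gold-vinyl bond clearly downhill, trimmed by ring strain and lost amide resonance. The saddle was pictured as fairly early, with real slippage already under way.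

Now the calculation. I take the new bond first. At the top of the barrier C6-O3 is 2.09 Å, in the final form 1.47 Å. The guess for C6-O3 at the saddle point, 2.02 Å, came out 0.07 Å too short. I move to the metal. Au1-C6 is 2.32 Å in the starting form, 2.72 Å at the top of the barrier and 2.99 Å in the final form. On Au1-C6 in the transition structure the forecaster gave 2.62 Å, which is 0.10 Å too short. Au1-C4 goes from 2.25 Å in the starting form to 2.12 Å at the top of the barrier and to 2.06 Å in the final form. The angle Au1-C4-C6 passes from 78° through 105° at the top of the barrier to 124°. The angle P5-Au1-C4 moves from 174° at the top of the barrier to 176° in the final form. I check the old multiple bonds too. C4-C6 runs from 1.22 Å through 1.25 Å at the top of the barrier to 1.31 Å. In the starting form O3-C2 is 1.21 Å, at the top of the barrier 1.24 Å, in the final form 1.29 Å. OrbMol v2 approximates ωB97M-V/def2-TZVPD, and a small network taught at this level on like steps corrected its electronic energies. Energies next. Barriers count from the starting minimum, in gas-phase electronic energy. I find a saddle point 10.7 kcal/mol above the start. The barrier is that of a single starting conformer. The forecast of 10.5 kcal/mol for the barrier turned out 0.2 kcal/mol too low. Counted from the start, the final form is 4.3 kcal/mol lower. I also read off 15.0 kcal/mol for the reverse step. For end minus start the forecast was -14.0 kcal/mol, 9.7 kcal/mol too low.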